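`c1ccc([C:1](/[CH:9]=[CH:2]\[CH:5]=[CH2:3])=[CH2:7])nc1`

One new bond has to be made: C3-C7 forms, joining the two methylene ends of the open chain. No bond of the chain is cut. C3-C5, C2-C9 and C1-C7 each drop to a single bond, while C5-C2 and C9-C1 each rise to a double bond. The whole change reads `c1ccc([C:1](/[CH:9]=[CH:2]\[CH:5]=[CH2:3])=[CH2:7])nc1>>c1ccc([C:1]2=[CH:9][CH:2]=[CH:5][CH2:3][CH2:7]2)nc1`.

What does the starting molecule look like? In `[CH2:3]=[CH:5]/[CH:2]=[CH:9]\[C:1](=[CH2:7])c1ccccn1` the atoms C7, C1, C9, C2, C5 and C3 stand in a row as a triene. C1 carries the pyridyl ring, and the middle double bond C2-C9 is drawn cis.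

What comes out of it? C3 and C7 are the two ends of a chain of six carbon atoms, so a six-membered ring closes. The product `[CH:2]1=[CH:5][CH2:3][CH2:7][C:1](c2ccccn2)=[CH:9]1` is a cyclohexadiene that keeps the pyridyl ring on C1, with C3 and C7 as neighbouring saturated ring members.

Where do the geometries come from? The saddle point and the minima on both sides of it were optimised at B3LYP-D3(BJ)/def2-SVP in the gas phase. The remaining levels are single points on those structures.

How is an energy to be read in what comes next? The convention is this: unless something else is named, an energy here is an electronic energy at B3LYP-D3(BJ)/def2-SVP in the gas phase, and a barrier is counted from the reactant at its lowest located minimum.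

How high is the barrier to this ring closure at the geometry's own level, and what do the single points make of it? In the calculation, the barrier in electronic energy above the reactant at its lowest located minimum in the gas phase, always with the saddle point and the minima on both sides as optimised at B3LYP-D3(BJ)/def2-SVP, comes to 23.3 kcal/mol at B3LYP-D3(BJ)/def2-SVP, 24.0 kcal/mol at B3LYP/6-31G(d) and 25.8 kcal/mol at ωB97X-D/def2-SVP.

What does the ring closure give back? At the geometry's own level the result is a -23.5 kcal/mol reaction energy in electronic energy between the separate, relaxed molecules of the two sides at B3LYP-D3(BJ)/def2-SVP in the gas phase. The second level yields a -22.9 kcal/mol reaction energy in electronic energy between the separate, relaxed molecules of the two sides at B3LYP/6-31G(d)//B3LYP-D3(BJ)/def2-SVP in the gas phase. The third level yields a -27.5 kcal/mol reaction energy in electronic energy between the separate, relaxed molecules of the two sides at ωB97X-D/def2-SVP//B3LYP-D3(BJ)/def2-SVP in the gas phase.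

How does each single-point barrier stand against the geometry's own level? For the second level, in electronic energy in the gas phase, the change from B3LYP-D3(BJ)/def2-SVP to B3LYP/6-31G(d)//B3LYP-D3(BJ)/def2-SVP moves the barrier, counted from the reactant at its lowest located minimum, by 0.7 kcal/mol, which counts as about the same.

And for the third level? Here, in electronic energy in the gas phase, the change from B3LYP-D3(BJ)/def2-SVP to ωB97X-D/def2-SVP//B3LYP-D3(BJ)/def2-SVP raises the barrier, counted from the reactant at its lowest located minimum, by 2.5 kcal/mol.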